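`C[c:7]1[n:3][n:5][n:6](-c2ccccc2C(F)(F)F)[n:4]1`

Two groups stand on this ring, and both can be read straight off the drawing: a methyl group on C7 and a substituted phenyl group on N6. That phenyl group is joined to N6 through one of its ring carbons, and the ring carbon right next to that one carries a trifluoromethyl group. The starting material is the tetrazole `Cc1nnn(-c2ccccc2C(F)(F)F)n1`, and with its reacting atoms labelled it is `C[c:7]1[n:3][n:5][n:6](-c2ccccc2C(F)(F)F)[n:4]1`. Its central ring is a five-membered ring of one carbon and four nitrogens. Going round that ring from the carbon, the atoms are C7, N3, N5, N6 and N4, and then C7 again. N3, N4 and N5 carry no substituent, so the methyl group and the phenyl group are the only groups on the ring.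

The whole change, drawn with its labels, is `C[c:7]1[n:3][n:5][n:6](-c2ccccc2C(F)(F)F)[n:4]1>>C[C:7]#[N+:4][N-:6]c1ccccc1C(F)(F)F.[N:3]#[N:5]`. One molecule goes in and two come out. C7-N3 and N6-N5 break, and the ring opens into two fragments. N3 and N5 leave as dinitrogen, `[N:3]#[N:5]`, and N5-N3 is drawn as a triple bond in that small molecule. The other fragment is the nitrile imine `C[C:7]#[N+:4][N-:6]c1ccccc1C(F)(F)F`, an open chain that runs from C7 through N4 to N6. In this chain C7-N4 is drawn as a triple bond, N4 bears a positive formal charge and N6 a negative one. The methyl group stays on C7, at one end of the chain. The phenyl group, with its trifluoromethyl group still in place beside the point of attachment, stays on N6, at the other end.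

A card of this reaction's class is counted over 39 reactions that we have computed ourselves, each with a path that joins its two ends; each is, as drawn, a loss of dinitrogen from a 2,5-disubstituted tetrazole to a nitrile imine; all of them have an acceptor group, an alkyl group or a substituted alkyl group as their varied group; the same holds of this reaction, which is not one of them. A barrier counts from the minimum at the reactant end of the path; all energies are electronic, at ωB97M-V/def2-TZVP//B3LYP-D3(BJ)/def2-SVP in the gas phase. The card's median barrier, 51.5 kcal/mol, serves as the estimate for this reaction; eight of ten of the card's barriers lie between 45.7 kcal/mol and 52.9 kcal/mol. The card's test on itself: each member is left out in turn and given the median of the others; the mean absolute error is 2.3 kcal/mol, and 79% of the estimates lie within two kcal/mol. This reaction's calculated barrier is 43.6 kcal/mol. This barrier lies under the lower end of the span in which eight of ten of the card's barriers lie. The estimate missed by 7.9 kcal/mol, too high; that is larger than the card's mean error of 2.3 kcal/mol. At the saddle point, C7-N3 measures 1.78 Å to 1.83 Å in eight of ten of the card's reactions; the estimate, their median, is 1.81 Å, the calculated length 1.76 Å, 0.05 Å apart; N6-N5 measures 2.13 Å to 2.26 Å in eight of ten of the card's reactions; the estimate, their median, is 2.16 Å, the calculated length 2.19 Å, 0.03 Å apart. Judged by how far the bond changes have come, the transition state is late.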